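What happens to the atoms in this step, and what barrier belongs to it? Start with what the drawing shows. In the alkyne `[CH:5]#[C:6]CC(F)F`, the terminal carbon C5 bears one hydrogen, and the inner carbon C6 bears a methylene group that is joined to a carbon with two fluorines. In the sulfenic acid `C[S:7][OH:3]`, S7 bears a methyl group and O3, and O3 bears H3. The reaction as drawn is `FC(F)C[C:6]#[CH:5].C[S:7][OH:3]>>C[S@@:7]([C:6](CC(F)F)=[CH2:5])=[O:3]`. As drawn, from left to right, this step is a syn addition of a sulfenic acid to an alkyne over five centres, giving the vinyl sulfoxide. Now to the bonds. O3-H3 breaks, and H3 is the hydrogen that C5 takes up: C5-H3 forms. C6-S7 forms at the inner carbon. C5-C6 is drawn triple in the alkyne and double in the product. In the product, S7 bears C6 and a double bond to O3, and C5 is a methylene end with two hydrogens. The geometries come from B3LYP-D3(BJ)/def2-SVP; the barriers, electronic energies in the gas phase, count from the separated molecules. This step's barrier reads 7.2 kcal/mol at B3LYP-D3(BJ)/def2-SVP and 8.7 kcal/mol at B3LYP-D3(BJ)/def2-TZVP, a move by +1.5 kcal/mol. The moves of 338 steps computed alike in its class have the median +1.7 kcal/mol; eight of ten are found in the span from +1.2 kcal/mol to +2.8 kcal/mol: this step lies inside that span. What to allow for on a next step of this class computed alike: 1.1 kcal/mol around the barrier at B3LYP-D3(BJ)/def2-SVP with the class's median added, as in eight of ten or more of these steps. By themselves this step's two barriers differ by 1.5 kcal/mol; the sum with the median is 8.9 kcal/mol, 0.2 kcal/mol the distance left: within the allowance. This step is itself among the 338 steps counted.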